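Let me read what is drawn. The shared partner is `Br[c:6]1[cH:2][cH:1]o[cH:7]1`, a ring of five atoms with one oxygen. Its reacting carbons are C1 and C7, both bound to that oxygen. Bromine sits on C6, right next to C7. C2, next to C1, carries only hydrogen. The other partner is an alkene, either `CO/[CH:8]=[CH:4]/C#N` or `N#C/[CH:4]=[CH:8]/Cl`. One alkene carbon, C4, carries a cyano group in both. The other, C8, carries the group that varies: methoxy in one member, chloro in the other. The change sits directly on an atom that gains a bond.

Now the bonds. C1-C8 forms. C7-C4 forms. C2-C6 rises to a double bond. C1-C2, C6-C7 and C8-C4 each drop to a single bond. At the transition state the reacting atoms make a ring of six atoms, on the exo path.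

The forecaster reasoned that the alkene partner would decide the barrier. It reasoned that chlorine would pull electrons from the alkene and keep its empty orbital low. A methoxy group was thought to push electrons into the alkene and raise that orbital. The forecaster argued that this conjugation would have to be partly given up at C8. The forecaster expected the chloro member to have the lower barrier, and it guessed a definite gap.

Energies are given in electronic energy at ωB97M-V/def2-TZVP//B3LYP-D3(BJ)/def2-SVP in the gas phase, unless something else is named, and a barrier is counted from the separated molecules. On the two barriers, the blind forecast that the chloro member would have the lower barrier holds: the barrier in electronic energy above the separated molecules at ωB97M-V/def2-TZVP//B3LYP-D3(BJ)/def2-SVP in the gas phase for the methoxy member, 26.3 kcal/mol, is higher than that for the chloro member, 19.9 kcal/mol. The blind forecast of 3.0 kcal/mol for the gap by which the chloro member would lie below the other, both barriers taken in electronic energy above the separated molecules at ωB97M-V/def2-TZVP//B3LYP-D3(BJ)/def2-SVP in the gas phase, came out 3.4 kcal/mol too small.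

I fix the difference between the two members: the barrier in electronic energy above the separated molecules at ωB97M-V/def2-TZVP//B3LYP-D3(BJ)/def2-SVP in the gas phase of the chloro member lies 6.4 kcal/mol below that of the methoxy member. Beside it I set a second pair of barriers: the barrier in electronic energy above the separated molecules at B3LYP-D3(BJ)/def2-SVP in the gas phase for the chloro member, 16.8 kcal/mol, is lower than that for the methoxy member, 23.8 kcal/mol.

Now I go into each transition state. Bond orders are Wiberg bond orders in the IAO basis and charges are IAO charges, at B3LYP-D3(BJ)/def2-SVP. The transition state is central in both members. The bond I ask about is C1-C8, at the atom with the changed group, and then C7-C4. For these two bonds and for C1 and C7, the two members are about the same in the share of its change in bond order that C1-C8 has made, the share of its change in bond order that C7-C4 has made, the charge on C1 and the charge on C7, all at the transition state.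

I commit to that and move on to the alkene carbons. C8 holds the changed group. At this atom, the charge on C8 at the transition state of the methoxy member, 0.07 e, is more positive than that at the transition state of the chloro member, -0.14 e. Then C4, with its cyano group: the charge on C4 at the transition state of the methoxy member, -0.26 e, is more negative than that at the transition state of the chloro member, -0.22 e.

Next I look at where the step ends, at `CO[C@@H:8]1[C@@H:4](C#N)[C@H:7]2O[C@@H:1]1[CH:2]=[C:6]2Br` or `N#C[C@H:4]1[C@H:8](Cl)[C@@H:1]2[CH:2]=[C:6](Br)[C@H:7]1O2`. Each product has an oxygen bridge between C1 and C7, and bromine stays on C6. For the two ends, the reaction energy in electronic energy between the separate, relaxed molecules of the two sides at ωB97M-V/def2-TZVP//B3LYP-D3(BJ)/def2-SVP in the gas phase for the methoxy member, -10.0 kcal/mol, is higher than that for the chloro member, -16.2 kcal/mol.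

One question is left. Does the charge on C4 at the transition state go along with the barrier?

In this pair the lower barrier in electronic energy above the separated molecules at ωB97M-V/def2-TZVP//B3LYP-D3(BJ)/def2-SVP in the gas phase goes with the less negative charge on C4 at the transition state.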